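The groups around the reacting atoms can be read straight off the drawing of the step, `C[N+:3](=[CH2:6])[N-:9]C(=O)C(F)(F)F.C[C:4]#[C:7]CO>>C[N:3]1[CH2:6][C:7](CO)=[C:4](C)[N:9]1C(=O)C(F)(F)F`. Partner A is `[CH2:6]=[N+:3](C)[N-:9]C(=O)C(F)(F)F`, which bears N3, C6 and N9, and partner B is `C[C:4]#[C:7]CO`, which bears C4 and C7. In partner A a methyl group sits on N3, the methylene end C6 is double-bonded to N3, and N9 carries the trifluoroacetyl group. In partner B a methyl group sits on C4 and a hydroxymethyl group sits on C7, with the triple bond between those two carbons.

As drawn, from left to right, this step is a 1,3-dipolar cycloaddition of an azomethine imine to an alkyne.

C6-C7 forms and N9-C4 forms, and these new bonds close a five-membered ring in the product. C6-N3 drops to a single bond, and C7-C4 ends up as a double bond. A chemist holding this drawing has some plain questions. Does one of the two new bonds run ahead of the other? How far along the path does the transition state lie? What does it cost to bend each partner into shape, how high is the climb, and where does the step end?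

By bond order is meant the Wiberg bond order in the IAO basis, by charge the IAO charge, at B3LYP-D3(BJ)/def2-SVP. The optimised saddle point, with a single imaginary frequency of 402i cm-1, has 2.04 Å for C6-C7 and 2.58 Å for N9-C4 at the transition state. For scale, the path finishes with a C6-C7 distance of 1.51 Å at the product end of the path and an N9-C4 distance of 1.43 Å. Now the progress of each new bond: C6-C7 has covered 40% of the way to its product bond order at the transition state, and N9-C4 has covered 16% of the way to its product bond order. Along the path N9-C4 lags behind C6-C7. The path has a single stage. On average the two forming bonds stand at 28% of their change in bond order at the transition state, and this is an early transition state.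

Now for the energy. The level is ωB97M-V/def2-TZVP//B3LYP-D3(BJ)/def2-SVP in the gas phase, the energies are given in electronic energy and a barrier is counted from the complex of the two partners, unless something else is named. The bill for the bending opens with 14.7 kcal/mol of electronic energy to distort partner A into its transition-state shape at B3LYP-D3(BJ)/def2-SVP in the gas phase. Next comes 12.7 kcal/mol of electronic energy to distort partner B into its transition-state shape at B3LYP-D3(BJ)/def2-SVP in the gas phase. Once the two partners are in shape, the contact between them comes to an electronic interaction energy of -24.0 kcal/mol between the two distorted partners at the transition state at B3LYP-D3(BJ)/def2-SVP in the gas phase. For the climb itself, the calculation gives a 19.2 kcal/mol barrier above the complex of the two partners, in electronic energy at ωB97M-V/def2-TZVP//B3LYP-D3(BJ)/def2-SVP in the gas phase. The ring-closed product then lies at the end of the path, with a -45.2 kcal/mol reaction energy between the minima at the two ends of the path, in electronic energy at ωB97M-V/def2-TZVP//B3LYP-D3(BJ)/def2-SVP in the gas phase.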